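The ring of six reacting atoms at the saddle point, in which the bonds change, belongs to this reaction: `NC([CH:9]=[O:5])[CH:6](N)[OH:8]>>NC([CH2:9][OH:5])[C:6](N)=[O:8]`. The bonds that change in this step: a carbon-hydrogen bond forms, a hydrogen-oxygen bond forms, a carbon-hydrogen bond breaks, a hydrogen-oxygen bond breaks, a carbon-oxygen single bond becomes a double bond and a carbon-oxygen double bond becomes a single bond; the members of its class, steps that start from one molecule, drawn from two public data sets and recomputed here, share this pattern. Membership goes by the changing bonds and by which of them share an atom, not by what else the molecule bears; the largest member has 10 non-hydrogen atoms.

What is the reactant? It is an open chain of three carbon atoms. C9 at one end is an aldehyde carbon, doubly bonded to O5 and bearing one hydrogen of its own. C6 at the other end is a saturated carbon bearing an amino group, the hydroxy group O8-H8 and the hydrogen H6. The carbon between them bears another amino group and one hydrogen, and it stands outside the reacting atoms.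

Which atoms make up the ring? C6, H6, C9, O5, H8 and O8 are its members, in that order.

Which bonds change? At H6, C6-H6 breaks and C9-H6 forms. At H8, O8-H8 breaks and O5-H8 forms. C6-O8 rises to a double bond, and C9-O5 drops to a single bond.

What is new in the product? It is an amide at C6, which now bears O8 by a double bond as well as its amino group, and a primary alcohol at C9, which now bears the former H6, its own hydrogen and the hydroxy group O5-H8.

In this class one molecule passes through the saddle point; its barriers here are measured from the minimum at the reactant end of the path, at B3LYP-D3(BJ)/def2-SVP, on that level's own geometries and harmonic frequencies, the gas ideal at 1 atm, 298.15 K. A Gibbs free energy of activation adds to the electronic barrier the changes in zero-point energy, thermal enthalpy and, times minus the temperature, entropy. -2.7 kcal/mol: that is the correction of this step, whose barrier is 43.7 kcal/mol in electronic energy and 41.0 kcal/mol in free energy. Over 76 counted steps of the class: a median correction of -3.2 kcal/mol, -4.3 kcal/mol to -2.5 kcal/mol for four in five; this step's correction lies inside that range. A margin of 1.1 kcal/mol around the electronic barrier less 3.2 kcal/mol took in at least four in five of these steps: keep it for a further step. Here: 40.5 kcal/mol with the median correction, 41.0 kcal/mol by the calculation: 0.5 kcal/mol apart, inside the margin.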